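When one group on a diene is exchanged for another, what else in the calculation changes along with the barrier of the ring closure? The case here is the reaction of four dienes with one lactone, `C=C1CCOC1=O`, written for the bromo member as `Br[C:7]([CH:2]=[CH2:5])=[CH2:3].O=C1OCC[C:6]1=[CH2:8]>>O=C1OCC[C@@:6]12[CH2:3][C:7](Br)=[CH:2][CH2:5][CH2:8]2`. The four dienes are `C=CC(=C)Br`, `C=CC(=C)Cl`, `C=CC(=C)F` and `C=CC(=C)C`.

All four share the same changes of bonding. Two bonds form, C5-C8 and C3-C6. C2-C7 rises to a double bond, and C5-C2, C7-C3 and C8-C6 each drop to a single bond. At the transition state the reacting atoms form a ring of six atoms. In the drawn product, C6 belongs to the five-membered lactone ring as well as to the new six-membered ring, and it is a spiro centre.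

What differs sits in one place: the group on C7. C7 is an inner atom of the diene, and it stays in the new ring with its group attached. C3, an end of the diene, is bonded to C7, whereas the other end, C5, is separated from C7 by C2. By the atom bonded to C7, the members fall into two groups. In the bromo, chloro and fluoro members it is a halogen atom; in the methyl member it is a carbon atom.

How high is the barrier for each diene, and do these two groups show in it? For what comes next, unless something else is named, an energy here is an electronic energy at ωB97M-V/def2-TZVP on geometries from B3LYP-D3(BJ)/def2-SVP in the gas phase, and a barrier is counted from the separated molecules. Among the four dienes, in rising order of the barrier in electronic energy above the separated molecules at ωB97M-V/def2-TZVP//B3LYP-D3(BJ)/def2-SVP in the gas phase: the bromo member, 16.4 kcal/mol, and the chloro member, 16.6 kcal/mol, about the same; the methyl member, 17.9 kcal/mol, and the fluoro member, 18.0 kcal/mol, about the same. The calculation reports a range of 1.6 kcal/mol between the lowest and the highest value of the barrier in electronic energy above the separated molecules at ωB97M-V/def2-TZVP//B3LYP-D3(BJ)/def2-SVP in the gas phase in the series.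

Does the reaction energy change from member to member along with the barrier? Ring closure of the first diene comes with a reaction energy for the bromo member of -49.4 kcal/mol in electronic energy between the separate, relaxed molecules of the two sides at ωB97M-V/def2-TZVP//B3LYP-D3(BJ)/def2-SVP in the gas phase. Beside it stands a reaction energy for the chloro member of -48.0 kcal/mol in electronic energy between the separate, relaxed molecules of the two sides at ωB97M-V/def2-TZVP//B3LYP-D3(BJ)/def2-SVP in the gas phase. Next comes a reaction energy for the fluoro member of -48.1 kcal/mol in electronic energy between the separate, relaxed molecules of the two sides at ωB97M-V/def2-TZVP//B3LYP-D3(BJ)/def2-SVP in the gas phase. The remaining diene shows a reaction energy for the methyl member of -48.5 kcal/mol in electronic energy between the separate, relaxed molecules of the two sides at ωB97M-V/def2-TZVP//B3LYP-D3(BJ)/def2-SVP in the gas phase.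

A further quantity is the geometry of the saddle point. How long are the two forming bonds there? The optimised structures have lengths of 2.11 Å for C5-C8 and 2.47 Å for C3-C6 at the transition state of the bromo member, and lengths of 2.11 Å for C5-C8 and 2.46 Å for C3-C6 at the transition state of the chloro member. The other two dienes give lengths of 2.09 Å for C5-C8 and 2.47 Å for C3-C6 at the transition state of the fluoro member, and lengths of 2.10 Å for C5-C8 and 2.47 Å for C3-C6 at the transition state of the methyl member.

For the state of the bonds at the saddle point, by bond order is meant the Wiberg bond order in the IAO basis, at B3LYP-D3(BJ)/def2-SVP. Which of the two new bonds has come further? In the calculation, C5-C8 is further along than C3-C6 at the transition state of the methyl member, and at the transition state of the fluoro member, C3-C6 is less advanced than C5-C8.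

How far have the two new bonds come on average? The transition state is early in all four members. On average the two forming bonds stand at 35% of their change in bond order at the transition state of the bromo member, and on average the two forming bonds stand at 36% of their change in bond order at the transition state of the chloro member. On average the two forming bonds stand at 35% of their change in bond order at the transition state of the fluoro member, while on average the two forming bonds stand at 34% of their change in bond order at the transition state of the methyl member.

How evenly do the bonds change? The computed structures carry a synchronicity of 0.77 at the transition state of the bromo member and a synchronicity of 0.77 at the transition state of the chloro member. Beside these stand a synchronicity of 0.75 at the transition state of the fluoro member and a synchronicity of 0.75 at the transition state of the methyl member.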